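Look at the drawing with me, and at what sits on and next to the reacting atoms: `COC(=O)[C:8]1=[CH:7][C@H:2]2C[C@@H](c3ccoc3)[C@@H:3]1[O:5][C:1]2=O>>COC(=O)[C:8]1=[CH:3][C@H](c2ccoc2)C[CH:2]=[CH:7]1.O=[C:1]=[O:5]`. As drawn, from left to right, this step is a retro-Diels-Alder loss of carbon dioxide from the bicyclic adduct of a 2-pyrone and an alkene.

What do you find on the left? The reactant is a bicyclic lactone built on a carbocycle of six ring atoms. Two bridgehead carbons, C3 and C2, each carrying one hydrogen, are linked by three bridges of two atoms each. The first bridge is C8 and C7, joined by a double bond: C8 carries the methyl ester and stands next to C3, while C7 bears one hydrogen and stands next to C2. The second bridge is the lactone unit, in which O5 sits on C3 and the carbonyl carbon C1 sits on C2. The third bridge is a methylene on C2 and, next to C3, a carbon that holds a furan ring and one hydrogen.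

And on the right? You see two molecules. One is a cyclohexadiene with the methyl ester on C8 and the furan ring on the ring carbon next to C3. The other is carbon dioxide, whose carbon is C1 and whose two oxygens are O5 and the former carbonyl oxygen.

Which bonds are gone? C2-C1 breaks, and C3-O5 breaks. What is new? No two atoms that stand apart in the reactant become bonded. Instead, C2-C7 rises to a double bond, C8-C3 rises to a double bond, and O5-C1 rises to a double bond, while C7-C8 drops to a single bond.

One set of geometries, optimised at B3LYP-D3(BJ)/def2-SVP, serves both levels; electronic energies in the gas phase are used throughout; by reaction energy is meant the difference between the separate, relaxed molecules of the two sides. For this step the calculation gives a reaction energy of -2.2 kcal/mol at M06-2X/def2-TZVP and of -0.3 kcal/mol at ωB97M-V/def2-TZVP, a shift of +1.9 kcal/mol. For this class (384 counted steps), the median shift is +1.8 kcal/mol and eight of ten fall between +1.4 kcal/mol and +2.4 kcal/mol; among those counted, this step lies inside that span. As to a further step of the class, add 1.8 kcal/mol to the value at M06-2X/def2-TZVP, and the result estimates that step's reaction energy at ωB97M-V/def2-TZVP, usually to within 0.6 kcal/mol, as far as that span reaches from the median; the margin tells how well the one level can stand in for the other in this class, not how accurate either is. For this step the rule yields -2.2 kcal/mol plus 1.8 kcal/mol, that is -0.4 kcal/mol; the calculation at ωB97M-V/def2-TZVP has -0.3 kcal/mol; the two values lie 0.1 kcal/mol apart, inside the margin.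

How often such an estimate holds was counted on some computed cases of the class; for further cases it may hold less often.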